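A: On seeing `N/[C:1](=[N:3]\O)[O:5][CH3:2]` beside `N[C:1]([N:3](O)[CH3:2])=[O:5]`, the forecaster thought of a methyl group handed from oxygen to nitrogen across the central carbon. In the drawn structures C2-O5 breaks and C2-N3 forms, and the reacting atoms C1, N3, C2 and O5 make a ring of four at the transition state.

B: What did the forecaster make of that ring?

A: The forecaster reasoned that the methyl carbon would have to bind the oxygen and the nitrogen from the same side. It reasoned that the linear backside arrangement which a methyl transfer likes would be out of reach. A costly gas-phase step was therefore expected.

B: Was anything thought to ease it?

A: The forecaster argued that the amino group on C1 should steady the heavy-atom fragment that is left when the methyl group is loosened, and that this should take something off the barrier. The hydroxy group on N3 was thought to cut both ways, so the forecaster expected no clear help from it.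

B: And the geometry at the saddle point?

A: The forecaster pictured something like a methyl cation over a delocalised anion, so both partial bonds should be long. It reasoned that a carbon-oxygen bond is by nature the shorter kind, so C2-O5 should come out shorter than C2-N3. The forecaster judged that both bonds would be stretched to a like degree, and it concluded that the transition state would be central.

B: Good. Before any number, say whose numbers they are.

A: That comes now.

The energies are electronic energies at B3LYP-D3/TZVP in the gas phase, each side as the set optimised it: the energies and the saddle point come from the RGD1 data set, which assigned the saddle point to this reaction with a trained classifier and reports no path followed from it at a DFT level. Ours are the bond orders (Wiberg, IAO basis) and the IAO charges, at B3LYP-D3(BJ)/def2-SVP on the set's geometries.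

B: Take the new bond to nitrogen to begin with.

A: The optimised saddle point has a C2-N3 distance of 2.18 Å at the transition state. The forecast of 2.10 Å for C2-N3 is 0.08 Å shorter than the calculated value and counts as a hit.

B: Now the bond to oxygen.

A: There the structure shows a C2-O5 distance of 2.09 Å. For this second length: the forecast of 1.95 Å for C2-O5 is 0.14 Å shorter than the calculated value and counts as a hit.

B: Lengths of different kinds of bond are awkward to set side by side. What do the bond orders say?

A: The analysis finds C2-N3 with a bond order of 0.40 and C2-O5 with a bond order of 0.40. The two bonds within the heavy-atom frame appear as C1-O5 with a bond order of 1.33 and C1-N3 with a bond order of 1.39.

B: How far has each of the two methyl bonds come, counted as a share of its own change?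

A: In shares, C2-N3 stands at 39% of its change in bond order, and C2-O5 stands at 58% of its change in bond order. At the transition state, C2-O5 is further along than C2-N3.

B: And the mean of the two?

A: The two forming and breaking bonds have made 49% of their change in bond order on average at the transition state. As to where the saddle point lies between the two sides, the blind forecast that the transition state would be central holds: this is a central transition state.

B: Then the energies. What does the step give overall?

A: The calculation returns a -18.6 kcal/mol reaction energy. For the way back it has a reverse barrier above the product that comes to 71.1 kcal/mol.

B: That leaves the forward climb.

A: The forward direction has a barrier above the reactant that comes to 52.5 kcal/mol. On that height, the blind forecast of 62.0 kcal/mol for the barrier lies 9.5 kcal/mol over the calculated value.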